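`COC(C[CH2:1][N+:3]#[C-:7])OC>>COC(C[CH2:1][C:7]#[N:3])OC`

`c1ccc(OC[CH2:1][N+:3]#[C-:7])cc1>>c1ccc(OC[CH2:1][C:7]#[N:3])cc1`

The two reactions drawn here belong to one class: read from left to right, each is a rearrangement of an isocyanide to a nitrile.

Both the dimethoxymethyl member and the phenoxy member keep the same reacting end: a methylene carbon, C1, carries the isocyanide group through its nitrogen, N3, and the terminal carbon of that group is C7. As drawn, N3 bears a formal plus charge and C7 a formal minus charge, with a triple bond between them. In both reactions the C1-C7 bond forms and the C1-N3 bond breaks. The group thus swaps its point of attachment from nitrogen to carbon, the triple bond stays in place, and the drawn product carries no formal charges. Next to C1 in each molecule stands a second methylene carbon, and the one group that is changed sits on it. In the dimethoxymethyl member that group is a carbon holding one hydrogen and two methoxy groups; in the phenoxy member it is an oxygen bonded to a benzene ring. Its point of attachment is one atom along from C1, on a carbon that makes and breaks no bond. The dimethoxymethyl member gives a nitrile with a chain of four carbons, counting C7, and two methoxy groups at its far end. The phenoxy member gives a nitrile with a chain of three carbons, counting C7, and the phenoxy group at its far end.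

Each structure is the one optimised in the gas phase, with the solvent model added by a single-point calculation; the barriers are given in electronic energy, all of them at B3LYP-D3(BJ)/def2-SVP; which barrier is the lower is said only for gaps over 1.0 kcal/mol; either member's barrier starts from the reactant at its lowest located minimum. In the gas phase one finds a barrier of 43.1 kcal/mol for the dimethoxymethyl member and of 43.9 kcal/mol for the phenoxy member; at 0.8 kcal/mol apart the two are too close to call. The dimethoxymethyl member comes to a barrier of 43.7 kcal/mol in a conductor-like polarizable continuum model of acetonitrile, the phenoxy member to one of 44.9 kcal/mol; between the two lies a gap of 1.2 kcal/mol, the dimethoxymethyl member being the lower. The dimethoxymethyl member's barrier moves by +0.6 kcal/mol from the gas phase to the conductor-like model of acetonitrile, the phenoxy member's by +1.0 kcal/mol; the gap, the phenoxy member's barrier less the dimethoxymethyl member's, goes from +0.8 kcal/mol to +1.2 kcal/mol: a move of 0.4 kcal/mol. Over 134 counted pairs, made of 132 reactions of this class, the median size of a barrier's move is 0.5 kcal/mol, that of a gap's move 0.2 kcal/mol; 0.4 kcal/mol or less is the move of eight gaps in ten; taken over the 17 pairs whose gap is called in the gas phase: the same order in the conductor-like model of acetonitrile in 9, the other order in none, too close to call in 8; the class's count takes in this pair too. When a further pair of the class is taken up, the gap in the gas phase carries over to the conductor-like model of acetonitrile as it is, within 0.4 kcal/mol in eight cases of ten; a single barrier is another matter: its median move, 0.5 kcal/mol, is at least twice the gap's, 0.2 kcal/mol; what is counted is what the change of medium does to a pair's gap, not the error of the continuum model. For this pair the gap's move is 0.4 kcal/mol: within the 0.4 kcal/mol that covers eight cases of ten; in the gas phase the two are too close to call; in the conductor-like model of acetonitrile the dimethoxymethyl member has the lower barrier.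

How often such an estimate holds was counted on some computed cases of the class; for further cases it may hold less often.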